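`[CH:4]#[N+:3][O-:5].C[C:1](c1ccc(OC(F)(F)F)cc1)=[S:2]`

Which bonds have to be made and which broken? You are looking for two new bonds, C4-S2 and O5-C1, in this reaction as drawn: `[CH:4]#[N+:3][O-:5].C[C:1](c1ccc(OC(F)(F)F)cc1)=[S:2]>>C[C@@:1]1(c2ccc(OC(F)(F)F)cc2)[O:5][N:3]=[CH:4][S:2]1`. As drawn, from left to right, this step is a 1,3-dipolar cycloaddition of a nitrile oxide to a thiocarbonyl group.

Take the left side one molecule at a time. The nitrile oxide is `[CH:4]#[N+:3][O-:5]`, a chain of three heavy atoms: C4, N3 and O5. C4 carries one hydrogen and a triple bond to N3. N3 has a formal positive charge, and O5 has a formal negative charge. The partner is `C[C:1](c1ccc(OC(F)(F)F)cc1)=[S:2]`. What sits on its thiocarbonyl carbon? C1 holds a double bond to S2, a methyl group and a benzene ring, and that ring has a trifluoromethoxy group para to C1.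

Now the right side: `C[C@@:1]1(c2ccc(OC(F)(F)F)cc2)[O:5][N:3]=[CH:4][S:2]1`, one molecule with a five-membered ring. Which atoms make up that ring? Walk from C1 to O5, N3, C4 and S2, and S2 is bonded back to C1. What is gone? No atom leaves, and no pair of atoms loses its bond outright. C4-N3 is drawn triple on the left and double on the right, and S2-C1 drops to a single bond. The formal charges on N3 and O5 are absent from the product as drawn. C1 now bears four different groups: the methyl group, the benzene ring, O5 and S2. The product is drawn with one configuration at that centre.

Each reaction energy is taken between the separate, relaxed molecules of the two sides; both levels are run on one set of geometries, from B3LYP-D3(BJ)/def2-SVP; electronic energies in the gas phase are used throughout. At B3LYP/def2-SVP this step's reaction energy is -30.5 kcal/mol; at B3LYP-D3(BJ)/def2-SVP it is -36.6 kcal/mol; that is a shift of -6.1 kcal/mol. Within the class, over 71 counted steps, the median shift is -6.8 kcal/mol, with eight of ten between -7.9 kcal/mol and -5.3 kcal/mol; this step, one of those counted, lies inside that span. On a further step of the class, the estimate of the reaction energy at B3LYP-D3(BJ)/def2-SVP is the value at B3LYP/def2-SVP less 6.8 kcal/mol, with a margin of 1.5 kcal/mol, as far as that span reaches from the median; it is the shift's spread that the margin measures: how near either level comes to the true value is another matter. Applied to this step, the rule turns -30.5 kcal/mol into -37.3 kcal/mol (less 6.8 kcal/mol); the value computed at B3LYP-D3(BJ)/def2-SVP is -36.6 kcal/mol, 0.7 kcal/mol away, inside the margin. On the same geometries the more reliable ωB97M-V/def2-TZVP gives this step a reaction energy of -45.0 kcal/mol.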